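Let us begin with what the forecaster had in front of it and what it lacked. It had the drawing of the reactant, `CN(C)c1cc[c:2]([C:7](=O)[N:9]=[N+:4]=[N-:1])cc1`, and of the products, `CN(C)c1cc[c:2]([N:9]=[C:7]=O)cc1` and `[N:4]#[N:1]`. We have the same drawing on our board. A benzene ring carries a dimethylamino group at one end, and at the opposite ring position stands C2, bonded to the carbonyl carbon C7. From C7 a chain of three nitrogens runs out: N9, then N4, then N1. In the products C2 is bonded to N9, and N4 and N1 have left as dinitrogen. The forecaster was also told which bonds change: C2-N9 forms, C2-C7 breaks, N9-N4 breaks. What it lacked was every number of the calculation: no energy, no distance, no bond order, nothing on where the top of the pass lies.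

The forecaster pictured one coupled transition state with dinitrogen leaving N9 and C2 swinging from C7 onto N9. The forecaster reasoned that the migrating carbon should carry partial positive character at the top. It reasoned that the lone pair of the dimethylamino group should reach C2 through the ring and relieve that charge. The migration should then be easier. The forecaster inferred a barrier from that easing and from what it assumed functionals of this type give for such barriers. The forecaster expected the loss of dinitrogen to be the more advanced motion, so N9-N4 should be stretched past a normal single bond. C2-C7 should be partly broken at that point. The forecaster concluded that the transition state would be central, since breaking and forming should each stand midway.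

Now we bring in the calculation. Unless something else is named, an energy here is an electronic energy at M06-2X/def2-TZVP on geometries from B3LYP-D3(BJ)/def2-SVP in the gas phase, and a barrier is counted from the reactant at its lowest located minimum. For this step the calculation gives a barrier of 36.8 kcal/mol in electronic energy above the reactant at its lowest located minimum at M06-2X/def2-TZVP//B3LYP-D3(BJ)/def2-SVP in the gas phase. The blind forecast of 26.0 kcal/mol for the barrier in electronic energy above the reactant at its lowest located minimum at M06-2X/def2-TZVP//B3LYP-D3(BJ)/def2-SVP in the gas phase came out 10.8 kcal/mol too low. The other end of the step stands at a -49.6 kcal/mol reaction energy in electronic energy between the separate, relaxed molecules of the two sides at M06-2X/def2-TZVP//B3LYP-D3(BJ)/def2-SVP in the gas phase.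

Next we turn to the saddle point, which has a single imaginary frequency of 588i cm-1. Take N9-N4, the bond to the departing dinitrogen: the optimised structures have N9-N4 at 1.23 Å at the reactant end of the path and N9-N4 at 1.74 Å at the transition state. The forecast of 1.65 Å for N9-N4 came out 0.09 Å too short, which counts as a hit. Around the migrating carbon we look at the old bond, with C2-C7 at 1.47 Å at the reactant end of the path and C2-C7 at 1.54 Å at the transition state. The forecast of 1.85 Å for C2-C7 came out 0.31 Å too long. The new bond to nitrogen appears as C2-N9 at 2.12 Å and C2-N9 at 1.39 Å at the product end of the path.

What does the motion over the pass look like? Of the stretching of the three forming and breaking bonds in the imaginary mode, N9-N4 makes up 72%, and of the stretching of the three forming and breaking bonds in the imaginary mode, C2-N9 makes up 27%.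

Distances give us one measure, and we want a second. Charges are IAO charges and bond orders are Wiberg bond orders in the IAO basis, at B3LYP-D3(BJ)/def2-SVP. The saddle point shows C2-N9 with a bond order of 0.18 at the transition state, C2-C7 with a bond order of 0.84 and N9-N4 with a bond order of 0.55. Beside them stand C7-N9 with a bond order of 1.38 and N4-N1 with a bond order of 2.82. On the departing nitrogen we compare N4 with a charge of 0.36 e at the reactant end of the path and N4 with a charge of 0.15 e at the transition state.

How far has each bond come? N9-N4 has made 62% of its change in bond order, while C2-C7 has made 21% of its change in bond order. C2-N9 has made 17% of its change in bond order, and the three forming and breaking bonds have made 33% of their change in bond order on average. As for the sequence, along the path N9-N4 changes before C2-N9, and along the path N9-N4 changes before C2-C7. The blind forecast that the transition state would be central does not hold: the saddle point is early.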